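`c1coc([C@@H:5]2[CH:7]=[CH:9][CH2:8][N:3]=[N:1]2)c1>>c1coc(/[CH:5]=[CH:7]\[CH:9]=[CH2:8])c1.[N:1]#[N:3]`

`c1cc([C@@H:5]2[CH:7]=[CH:9][CH2:8][N:3]=[N:1]2)co1>>c1cc(/[CH:5]=[CH:7]\[CH:9]=[CH2:8])co1.[N:1]#[N:3]`

Read from left to right, both reactions drawn here are of one class: each is a retro-Diels-Alder loss of dinitrogen from a 3,6-dihydropyridazine to a diene.

Same in the 2-furyl member and the 3-furyl member: a six-membered ring of four carbons and two nitrogens, running C5, C7, C9, C8, N3, N1 and back to C5. The ring has two double bonds, one between N1 and N3, the other between C7 and C9. C8 is a methylene with two hydrogens; C5 carries one hydrogen and the furan ring. Two bonds break, C5-N1 and C8-N3, and no two atoms that start apart end up bonded. The rest is a reshuffle of bonds already there. C7-C9 drops to a single bond. C5-C7 rises to a double bond, and C9-C8 does too. N3-N1, drawn double in the ring, is drawn triple in the product. Products in both: dinitrogen and an open-chain diene, with C8 as its methylene end and the furan ring on C5 at the other end. The one change is the furan's point of attachment. In the 2-furyl member, C5 is bonded to the furan carbon right next to the ring oxygen; in the 3-furyl member, to a furan carbon with one other carbon between it and that oxygen. In both, the group sits directly on C5, a reacting atom whose bond to N1 breaks. The furan's own bonds are drawn alike on both sides.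

The barriers are told in electronic energy, all of them at B3LYP-D3(BJ)/def2-SVP; no lower barrier is named where the two lie within 1.0 kcal/mol; both members' barriers are counted from the reactant at its lowest located minimum; the energies in both media rest on the geometries optimised in the gas phase. For the 2-furyl member the barrier in the gas phase is 7.6 kcal/mol, for the 3-furyl member it is 8.5 kcal/mol; the gap, 0.9 kcal/mol, is too close to call. The barriers in a conductor-like polarizable continuum model of acetonitrile are 9.7 kcal/mol for the 2-furyl member and 10.8 kcal/mol for the 3-furyl member, a gap of 1.1 kcal/mol with the 2-furyl member as the lower. The 2-furyl member's barrier moves by +2.1 kcal/mol from the gas phase to the conductor-like model of acetonitrile, the 3-furyl member's by +2.3 kcal/mol; taken as the 3-furyl member's barrier less the 2-furyl member's, the gap is +0.9 kcal/mol in the gas phase and +1.1 kcal/mol in the conductor-like model of acetonitrile, a move of 0.2 kcal/mol. With 315 pairs of 253 reactions of this class counted, by size, the median move is 1.9 kcal/mol for a barrier and 0.4 kcal/mol for a gap, and eight gaps of ten move by 0.8 kcal/mol or less; among the 144 pairs with a called gap in the gas phase the order is the same in the conductor-like model of acetonitrile for 124, the other way round for 1 and too close to call for 19; the count holds this pair too. When a further pair of the class is taken up, the estimate of the gap in the conductor-like model of acetonitrile is the gap in the gas phase, to within 0.8 kcal/mol in eight cases of ten; the barriers themselves move at least twice as far: 1.9 kcal/mol in the median against 0.4 kcal/mol; the 0.8 kcal/mol comes from the spread of the gaps' moves and holds nothing of the error of the continuum model. This pair's own move of the gap, 0.2 kcal/mol, lies within the 0.8 kcal/mol of eight in ten; the order of the two is too close to call in the gas phase and called in the conductor-like model of acetonitrile, with the 2-furyl member the lower.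

How often such an estimate holds was counted on some computed cases of the class; for further cases it may hold less often.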